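Two bonds have to be made in `[cH:11]1[cH:6][cH:5][n:10][n:8][cH:7]1.C[Se][CH:4]=[CH2:9]>>C[Se][C@H:4]1[C@H:7]2[CH:11]=[CH:6][C@H:5]([N:10]=[N:8]2)[CH2:9]1`: C5-C9 and C7-C4. What else has to change? Read the two sides as drawn. C9-C4 drops to a single bond. C5-N10, N8-C7, C6-C5 and C11-C7 each drop to a single bond, while N10-N8 and C11-C6 each rise to a double bond. The six-membered ring of `[cH:11]1[cH:6][cH:5][n:10][n:8][cH:7]1` stays closed, C9 and C4 bridge C5 and C7, and the selenium atom with its methyl group stands on C4 on both sides. As drawn, from left to right, this step is a Diels-Alder reaction of an azine with an alkene or allene.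

A sceptic asks next what a barrier for this step is worth. The saddle point and the minima on both sides were optimised at B3LYP-D3(BJ)/def2-SVP, and every other level here is a single point on those geometries. The level is B3LYP-D3(BJ)/def2-SVP in the gas phase, the energies are given in electronic energy and a barrier is counted from the separated molecules, unless something else is named. How much of the barrier belongs to the choice of level? Which way does each other level shift it, and by how much?

Begin with the level that shares the basis set of the geometry's own level: set against B3LYP-D3(BJ)/def2-SVP, B3LYP/def2-SVP//B3LYP-D3(BJ)/def2-SVP raises the barrier, counted from the separated molecules, by 9.9 kcal/mol; both barriers are in electronic energy in the gas phase. Next comes a different basis set: set against B3LYP-D3(BJ)/def2-SVP, B3LYP-D3(BJ)/6-31G(d)//B3LYP-D3(BJ)/def2-SVP moves the barrier, counted from the separated molecules, by 0.8 kcal/mol: the two values count as about the same; both barriers are in electronic energy in the gas phase. Three levels remain, each with another functional and another basis set, and each has to answer the same question. Set against B3LYP-D3(BJ)/def2-SVP, M06-2X/def2-TZVP//B3LYP-D3(BJ)/def2-SVP raises the barrier, counted from the separated molecules, by 3.0 kcal/mol; both barriers are in electronic energy in the gas phase. In the same way, set against B3LYP-D3(BJ)/def2-SVP, ωB97M-V/def2-TZVP//B3LYP-D3(BJ)/def2-SVP raises the barrier, counted from the separated molecules, by 3.0 kcal/mol; both barriers are in electronic energy in the gas phase. And once again, set against B3LYP-D3(BJ)/def2-SVP, ωB97X-D/def2-TZVP//B3LYP-D3(BJ)/def2-SVP raises the barrier, counted from the separated molecules, by 5.8 kcal/mol; both barriers are in electronic energy in the gas phase.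

Those are shifts, and a reader also needs to see the heights themselves. Level after level on the same structures (the saddle point and the minima on both sides, from B3LYP-D3(BJ)/def2-SVP), the barrier in electronic energy above the separated molecules in the gas phase reads 23.2 kcal/mol at B3LYP-D3(BJ)/def2-SVP, 33.1 kcal/mol at B3LYP/def2-SVP, 22.4 kcal/mol at B3LYP-D3(BJ)/6-31G(d), 26.2 kcal/mol at M06-2X/def2-TZVP, 26.2 kcal/mol at ωB97M-V/def2-TZVP and 29.0 kcal/mol at ωB97X-D/def2-TZVP.

What about the two ends of the step? The separated molecules and the product stand at a -7.8 kcal/mol reaction energy between the separate, relaxed molecules of the two sides, in electronic energy at B3LYP-D3(BJ)/def2-SVP in the gas phase. The single points on the minima give a 0.9 kcal/mol reaction energy between the separate, relaxed molecules of the two sides, in electronic energy at B3LYP/def2-SVP//B3LYP-D3(BJ)/def2-SVP in the gas phase. Then comes a -9.4 kcal/mol reaction energy between the separate, relaxed molecules of the two sides, in electronic energy at B3LYP-D3(BJ)/6-31G(d)//B3LYP-D3(BJ)/def2-SVP in the gas phase. The three remaining levels give, in turn, a -8.9 kcal/mol reaction energy between the separate, relaxed molecules of the two sides, in electronic energy at M06-2X/def2-TZVP//B3LYP-D3(BJ)/def2-SVP in the gas phase and a -12.2 kcal/mol reaction energy between the separate, relaxed molecules of the two sides, in electronic energy at ωB97M-V/def2-TZVP//B3LYP-D3(BJ)/def2-SVP in the gas phase. The list closes with a -8.6 kcal/mol reaction energy between the separate, relaxed molecules of the two sides, in electronic energy at ωB97X-D/def2-TZVP//B3LYP-D3(BJ)/def2-SVP in the gas phase.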